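Start with the bonds that have to be made and broken, and read them by their atom labels in this reaction: `[CH:1]#[N+:6][NH-:5].CCOC(=O)[C:9]#[CH:4]>>CCOC(=O)[c:9]1[cH:1][n:6][nH:5][cH:4]1`. The step drawn here, read from left to right, is a 1,3-dipolar cycloaddition of a nitrile imine to an alkyne. Which bonds are they? C1-C9 forms and N5-C4 forms, and the drawing has no bond that breaks outright. What do you find at these four atoms? In the nitrile imine, C1 carries one hydrogen and a triple bond to N6. N6 carries the formal positive charge and no hydrogen, and N5, bonded to N6, carries one hydrogen and the formal negative charge. The alkyne is an ethyl ester: C9 bears the ester group, and C4, at the end of the triple bond, bears one hydrogen. What becomes of the two triple bonds? C1-N6 is a double bond in a Kekulé drawing of the product, and C9-C4 is a double bond in that drawing as well. The product is a neutral pyrazole, a five-membered ring of C9, C1, N6, N5 and C4, with the ester group on C9. Every barrier here is an electronic energy at B3LYP-D3(BJ)/def2-SVP; the structures are the gas-phase ones throughout, and a solvent model is laid on them in single-point calculations; the zero of every barrier is the separated molecules. This step's barrier is 2.7 kcal/mol in the gas phase and 4.1 kcal/mol in a conductor-like polarizable continuum model of toluene; that makes a shift of +1.4 kcal/mol. Across the 341 steps counted in this class, the shift of the barrier has +1.2 kcal/mol as its median and +0.8 kcal/mol to +1.7 kcal/mol as the span of eight in ten; this step belongs to those counted and lies within that span. Turning to a further step of this class, the class's rule gives that step's barrier in the conductor-like model of toluene as the one in the gas phase plus 1.2 kcal/mol; the margin on that is 0.5 kcal/mol, the farthest that the span runs from its median; the margin is as wide as the shift scatters in the class and says nothing of a model's accuracy. For the step at hand, 2.7 kcal/mol plus 1.2 kcal/mol gives 3.9 kcal/mol; computed in the conductor-like model of toluene, the barrier is 4.1 kcal/mol, and that leaves 0.2 kcal/mol, inside the margin; without the 1.2 kcal/mol of the rule the gap is 1.4 kcal/mol.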